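Which bonds change in the step `CC(=O)[N-:6][N+:9](C)=[CH2:5].C=CC[CH:8]=[CH2:1]>>C=CC[C@H:8]1[N:6](C(C)=O)[N:9](C)[CH2:5][CH2:1]1`, and what becomes of each molecule?

The step drawn here, read from left to right, is a 1,3-dipolar cycloaddition of an azomethine imine to an alkene.

Two bonds have to be made, C5-C1 and N6-C8. C5-N9 drops to a single bond, and C1-C8 drops to a single bond. Each of those two pairs of atoms stays joined, and no pair of atoms comes apart anywhere in the step.

On the left stand two molecules. The azomethine imine `[CH2:5]=[N+:9](C)[N-:6]C(C)=O` carries a negative formal charge on N6 and a positive formal charge on N9, and C5 is its methylene end. An acetyl group stands on N6, and a methyl group stands on N9. The alkene `C=CC[CH:8]=[CH2:1]` reacts at C1-C8, where C1 is a methylene end and C8 bears the allyl group.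

On the right stands one molecule, `C=CC[C@@H:8]1[CH2:1][CH2:5][N:9](C)[N:6]1C(C)=O`, and it carries no formal charge. Every atom of the two reactants is found in it. Its ring has five members, two of them adjacent nitrogen atoms. C5-C1 joins the two methylene ends, and N6-C8 joins the acetyl-bearing nitrogen to the allyl-bearing carbon. C8 is drawn as a stereocentre in the product.

The level is B3LYP-D3(BJ)/def2-SVP in the gas phase, for geometries and harmonic frequencies too; a reaction energy here is the product side's energy less the reactant side's, taken between the separate, relaxed molecules of the two sides; throughout this class two molecules become one. For this step the calculation gives a reaction energy of -50.2 kcal/mol in electronic energy and of -45.3 kcal/mol with zero-point energy: its correction is +4.9 kcal/mol. Zero-point energy is what vibrations hold even at absolute zero; two molecules end as one, so free motion has turned into further vibrations, and the product side holds more zero-point energy. Over 22,029 computed steps of every class in which two molecules become one (up to 28 non-hydrogen atoms), the corrections have their median at +4.5 kcal/mol; +3.4 kcal/mol to +5.6 kcal/mol holds four in five; so a step of no known class is estimated by its electronic reaction energy plus 4.5 kcal/mol, with 1.1 kcal/mol as the margin. That count is mostly of cycloadditions, though, and a whole class of any kind can lie outside its margin. In this one class 238 steps are counted: median correction +4.7 kcal/mol, four fifths of them between +4.3 kcal/mol and +5.1 kcal/mol; this step's own correction lies inside that range. The finer rule puts the reaction energy with zero-point energy of a further step of the class at its electronic reaction energy plus 4.7 kcal/mol, margin 0.4 kcal/mol, that range's farthest reach from its median; it is the correction's spread that the margin measures: how accurate the reaction energy is at this level is another matter. Here the rule by the count of molecules yields -45.7 kcal/mol and the calculation -45.3 kcal/mol: a gap of 0.4 kcal/mol, inside that rule's margin of 1.1 kcal/mol. With the class known, -50.2 kcal/mol plus 4.7 kcal/mol comes to -45.5 kcal/mol, which leaves 0.2 kcal/mol to the computed -45.3 kcal/mol, inside the class's margin of 0.4 kcal/mol; here the class's rule comes nearer.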